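A: Here is the step as drawn: `C[C:2](=[CH2:1])[CH-:3][N+:9](c1ccc(Br)cc1)=[CH2:8]>>C[C:2]1=[CH:3][N:9](c2ccc(Br)cc2)[CH2:8][CH2:1]1`. C2 carries a methyl group and is doubly bonded to the methylene carbon C1. C3, its neighbour, bears one hydrogen and is drawn with the minus sign. N9 is drawn with the plus sign, carries a phenyl ring with bromine para to the nitrogen, and is doubly bonded to the methylene carbon C8.

B: The chain then runs C1, C2, C3, N9, C8, with a methylene carbon at each end.

A: Yes, and those two ends are the atoms that join. C8-C1 forms and closes the ring.

B: Read the right-hand side as well. There C2 and C3 share the double bond, and N9 is a neutral nitrogen with three single bonds.

A: Then C3-C2 rises to a double bond. N9-C8 drops to a single bond, and C2-C1 drops to a single bond. The methyl group remains on C2 and the bromophenyl group remains on N9. The ring of the product has five atoms, one nitrogen and four carbons.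

B: What do we call this step?

A: As drawn, from left to right, this step is a 1,5-electrocyclisation of a C-vinyl azomethine ylide.

B: Three things are open on the way from left to right: the height of the barrier, the place of the transition state on the path, and the state of C8-C1 along it. We need our conventions for those.

A: The level is B3LYP-D3(BJ)/def2-SVP in the gas phase and the energies are given in electronic energy, unless something else is named; a barrier is counted from the minimum at the reactant end of the path. By bond order is meant the Wiberg bond order in the IAO basis, by charge the IAO charge.

B: How high is the barrier?

A: The calculation finds a barrier in electronic energy above the minimum at the reactant end of the path at B3LYP-D3(BJ)/def2-SVP in the gas phase that comes to 7.9 kcal/mol. Beside it stands a barrier in electronic energy above the minimum at the reactant end of the path at ωB97M-V/def2-TZVP//B3LYP-D3(BJ)/def2-SVP in the gas phase that comes to 8.1 kcal/mol.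

B: Where does the transition state lie?

A: The transition state comes at 38% of the stretch of the path in which the bonds change.

B: How far has the bond change come at that transition state?

A: Judged by how far the bond change has come at the transition state, 30% (under 40% early, over 60% late), the transition state is early; the per cent of the stretch says where it lies on the way, which is another measure. The path has a single stage.

B: What do C8 and C1 show on the stretch behind the transition state?

A: At 51% of the stretch of the path in which the bonds change the electronic energy at B3LYP-D3(BJ)/def2-SVP in the gas phase is 6.1 kcal/mol above the minimum at the reactant end of the path, with C8-C1 at 2.35 Å (bond order 0.57).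

B: And C8-C1 further along?

A: At 96% of that stretch the energy is -26.9 kcal/mol, with C8-C1 at 1.77 Å (bond order 0.95). The point at 96% of that stretch is not the path's end: its energy stands 19.4 kcal/mol above the minimum at the product end of the path. The calculation gives a reaction energy of -46.3 kcal/mol in electronic energy between the minima at the two ends of the path at B3LYP-D3(BJ)/def2-SVP in the gas phase.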